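In `Fc1ccccc1[C:6]#[N+:7][S-:9].c1coc([C:5]#[CH:2])n1>>Fc1ccccc1-[c:6]1[n:7][s:9][c:5](-c2ncco2)[cH:2]1`, the bonds that have to be made are C6-C2 and S9-C5, and the drawing has none that is broken outright. The step drawn here, read from left to right, is a 1,3-dipolar cycloaddition of a nitrile sulfide to an alkyne.

The nitrile sulfide is `Fc1ccccc1[C:6]#[N+:7][S-:9]`, a chain of three atoms, C6, N7 and S9, with C6-N7 drawn as a triple bond, a formal positive charge on N7 and a formal negative charge on S9. C6 carries a phenyl ring, and that ring has a fluorine atom on the carbon ortho to its point of attachment. The alkyne is `[CH:2]#[C:5]c1ncco1`, a terminal one, with C2-C5 as its triple bond. C2 bears a hydrogen atom, and C5 bears an oxazole ring, attached through the ring carbon that stands between the ring's oxygen and its nitrogen. Of the two alkyne carbons, the substituted C5 takes the sulfur end of the nitrile sulfide, and C2 takes its carbon end.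

The product, `Fc1ccccc1-[c:6]1[cH:2][c:5](-c2ncco2)[s:9][n:7]1`, is a single molecule with no formal charges, and it contains a five-membered isothiazole ring. That ring is built from three atoms of the nitrile sulfide and two atoms of the alkyne. In the Kekulé form of the ring, C6-N7 drops to a double bond, and C2-C5 drops to a double bond as well. Every atom of both reactants is present in the product.

Throughout this class two molecules become one; both reaction energies are taken between the separate, relaxed molecules of the two sides, the reactant side's energy being taken off the product side's; a single level serves throughout, B3LYP-D3(BJ)/def2-SVP in the gas phase, for geometries and harmonic frequencies too; free energies are for ideal gases at 298.15 K, each species at 1 atm. This step's reaction energy: -85.7 kcal/mol in electronic energy, -68.0 kcal/mol in free energy; the correction is +17.7 kcal/mol. Two molecules end as one, so free motion has turned into vibration: the entropy term alone comes to +14.7 kcal/mol; the remaining +3.0 kcal/mol of the correction comes from zero-point energy and thermal enthalpy. Over all 22,021 computed steps in which two molecules become one, whatever their class, none larger than 28 non-hydrogen atoms, +18.1 kcal/mol is the median correction, and from +16.1 kcal/mol to +19.7 kcal/mol lie four in five; for a similar step of a class not counted here: add 18.1 kcal/mol to its electronic reaction energy; margin 2.0 kcal/mol. That count is mostly of cycloadditions, though, and a whole class of any kind can lie outside its margin, often at about 15 kcal/mol. In this class by itself 396 steps are counted: a median correction of +17.4 kcal/mol, with four in five from +15.9 kcal/mol to +19.4 kcal/mol; the step told here stands inside that range. The class's rule gives a further step's reaction energy in free energy as its electronic reaction energy plus 17.4 kcal/mol, give or take 2.0 kcal/mol (how far that range reaches from its median); both margins are on the correction between the two kinds of energy, neither on the level's own error. Here the rule by the count of molecules yields -67.6 kcal/mol and the calculation -68.0 kcal/mol: a gap of 0.4 kcal/mol, inside that rule's margin of 2.0 kcal/mol. With the class known, -85.7 kcal/mol plus 17.4 kcal/mol comes to -68.3 kcal/mol, which leaves 0.3 kcal/mol to the computed -68.0 kcal/mol, inside the class's margin of 2.0 kcal/mol; here the class's rule comes nearer.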